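The bonds to make and break can be read from the drawing, `c1cc[c:4]([N+:6]#[C-:9])c(C2CC2)c1>>c1cc[c:4]([C:9]#[N:6])c(C2CC2)c1`: C4-C9 forms and C4-N6 breaks. The step drawn here, read from left to right, is a rearrangement of an isocyanide to a nitrile.

The reactant, `c1cc[c:4]([N+:6]#[C-:9])c(C2CC2)c1`, is a benzene ring with two substituents on neighbouring ring carbons. C4 is one of these carbons, and it holds the isocyanide group through nitrogen: C4 is bonded to N6, and N6 is joined by a triple bond to the terminal carbon C9. As drawn, N6 carries a formal positive charge and C9 a formal negative charge, so the group is neutral overall, and C9 has no partner besides N6. The ring carbon next to C4 carries a cyclopropyl group. That group is a three-membered ring of carbons, attached to the benzene ring through one of its carbons, and none of its bonds is among those that change in this step. The other four ring positions carry hydrogen.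

Reactant and product have the same atoms, so nothing enters or leaves. C4 keeps its two ring neighbours and exchanges its nitrogen partner for a carbon partner. N6 and C9 stay joined by a triple bond on both sides of the arrow, and the pair is now attached to the ring through its other end. In the product, `c1cc[c:4]([C:9]#[N:6])c(C2CC2)c1`, C4 bears C9 of a nitrile group, N6 is the terminal atom, and the drawing carries no formal charges.

Counted from the reactant at its lowest located minimum: electronic energies, gas phase, geometries from B3LYP-D3(BJ)/def2-SVP throughout. Between B3LYP-D3(BJ)/def2-SVP and B3LYP-D3(BJ)/def2-TZVP this step's barrier moves by -2.8 kcal/mol: from 42.1 kcal/mol to 39.3 kcal/mol. Among the 192 steps of its class computed alike the median move is -2.8 kcal/mol; between -3.4 kcal/mol and -2.5 kcal/mol lie eight of ten: this step lies inside that span. What to allow for on a next step of this class computed alike: 0.6 kcal/mol around the barrier at B3LYP-D3(BJ)/def2-SVP with the class's median added, as in eight of ten or more of these steps. On this step itself 42.1 kcal/mol with the median added gives 39.3 kcal/mol, 0.0 kcal/mol from the 39.3 kcal/mol at B3LYP-D3(BJ)/def2-TZVP: within that allowance.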